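`C[Si](C)(C)O[C:6]1=[CH:7][CH2:4][O:3][S@@:2](=O)[CH2:5]1`

This case turns on a six-membered ring that holds sulfur and oxygen side by side. A trimethylsilyloxy group sits on C6, and C6 is joined by a double bond to C7. Next to C6 stands the methylene carbon C5, which links C6 to S2. S2 carries an exocyclic oxygen and is bonded to the ring oxygen O3; O3 is bonded to the second methylene carbon, C4, and C4 is bonded to C7. The two methylene carbons therefore each hold one heteroatom of the ring, C5 the sulfur and C4 the oxygen, and both stand one bond away from the carbon-carbon double bond.

Written out with these labels, the step is `C[Si](C)(C)O[C:6]1=[CH:7][CH2:4][O:3][S@@:2](=O)[CH2:5]1>>C[Si](C)(C)O[C:6]([CH:7]=[CH2:4])=[CH2:5].O=[S:2]=[O:3]`. As drawn, from left to right, this step is a retro-hetero-Diels-Alder loss of sulfur dioxide from a sultine to a diene.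

Two bonds break, C5-S2 and C4-O3, and the ring is lost. Each of them joins a methylene carbon to an atom of the sulfur dioxide that leaves. The fragment that holds C5, C6, C7 and C4 departs with the trimethylsilyloxy group still on C6. C5-C6 rises to a double bond, C7-C4 rises to a double bond, and C6-C7 drops to a single bond. O3-S2 rises to a double bond. The exocyclic oxygen stays on S2, and the three methyl groups stay on silicon. The drawing fixes these changes in bonding. It leaves open where along the way the transition state lies and how high it stands.

From here the discussion turns to the path itself. Unless something else is named, an energy here is an electronic energy at B3LYP-D3(BJ)/def2-SVP in the gas phase, and a barrier is counted from the minimum at the reactant end of the path. The transition state computed for this step is the exo one; the endo one lies lower in energy. Bond orders are Wiberg bond orders in the IAO basis.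

In the calculation, the bonds to watch are C5-S2 and C4-O3: at 2% of the stretch of the path in which the bonds change the electronic energy at B3LYP-D3(BJ)/def2-SVP in the gas phase is 2.2 kcal/mol above the minimum at the reactant end of the path, with C5-S2 at 2.00 Å (bond order 0.74), C4-O3 at 1.49 Å (0.88). Where along this stretch does the transition state for the loss of S2 and O3 lie? The transition state lies at 40% of the stretch of the path in which the bonds change. How high is the barrier to breaking C5-S2 and C4-O3? The calculation gives a barrier in electronic energy above the minimum at the reactant end of the path at B3LYP-D3(BJ)/def2-SVP in the gas phase that comes to 14.5 kcal/mol. Beside it stands a barrier in electronic energy above the minimum at the reactant end of the path at ωB97M-V/def2-TZVP//B3LYP-D3(BJ)/def2-SVP in the gas phase that comes to 19.9 kcal/mol. How much of their change in bond order have C5-S2 and C4-O3 made at the transition state? The two breaking bonds have made 52% of their change in bond order at the transition state, on average: by that measure (under 40% early, over 60% late) it is central; where it lies on the way, in per cent of the stretch, is another measure. The path has a single stage.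

Then the bonds to look at are again C5-S2 and C4-O3, at the close of the stretch: at 100% of the stretch of the path in which the bonds change the electronic energy at B3LYP-D3(BJ)/def2-SVP in the gas phase is 5.6 kcal/mol above the minimum at the reactant end of the path, with C5-S2 at 2.64 Å (bond order 0.16), C4-O3 at 2.66 Å (0.04). At 100% of that stretch the path is not yet at its end: the energy there lies 3.5 kcal/mol above the minimum at the product end of the path. The calculation assigns the step a 2.1 kcal/mol reaction energy in electronic energy between the minima at the two ends of the path at B3LYP-D3(BJ)/def2-SVP in the gas phase.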